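Which bonds have to be made and which broken in `C/[N+:8]([CH2-:2])=[CH:7]/C#N.C[C:5]#[C:9]Br>>C[N:8]1[CH2:2][C:5](C)=[C:9](Br)[C@H:7]1C#N`?

As drawn, from left to right, this step is a 1,3-dipolar cycloaddition of an azomethine ylide to an alkyne.

What stands on the left? The ylide is a chain of three atoms, C2, N8 and C7. C2 is a methylene end with a formal negative charge. N8 carries the formal positive charge and a methyl group, and a double bond joins it to C7, which bears the cyano group and one hydrogen. The alkyne has a triple bond between C5 and C9; C5 bears a methyl group and C9 a bromine atom.

What stands on the right? One neutral molecule, with a ring of five atoms: one nitrogen and four carbons.

Which bonds are new? C2-C5 forms between the methylene end and the carbon with the methyl group. C7-C9 forms between the carbon with the cyano group and the carbon with the bromine atom.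

Which bonds are gone? No link between two atoms breaks as drawn. The triple bond C9-C5 is drawn double on the product side, and the double bond from N8 to C7 is drawn single there. The formal charges at C2 and N8 are gone.

What is new at C7? In the product it is a stereocentre, drawn with one configuration.

Both reaction energies are differences between the separate, relaxed molecules of the two sides, product side less reactant side; throughout this class two molecules become one; everything here is at B3LYP-D3(BJ)/def2-SVP in the gas phase, the geometries and harmonic frequencies too.

The electronic reaction energy of this step, -77.4 kcal/mol, becomes -73.2 kcal/mol with zero-point energy: the correction amounts to +4.2 kcal/mol.

Zero-point energy is what vibrations hold even at absolute zero; two molecules end as one, so free motion has turned into further vibrations, and the product side holds more zero-point energy.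

Over all 22,029 computed steps in which two molecules become one, whatever their class, none larger than 28 non-hydrogen atoms, the corrections have their median at +4.5 kcal/mol; +3.4 kcal/mol to +5.6 kcal/mol holds four in five; so a step of no known class is estimated by its electronic reaction energy plus 4.5 kcal/mol, with 1.1 kcal/mol as the margin. That count is mostly of cycloadditions, though, and a whole class of any kind can lie outside its margin.

Among 482 counted steps of this class the median correction is +4.8 kcal/mol; +4.2 kcal/mol to +5.8 kcal/mol holds four in five; the step told here stands at the lower end of that range.

The reaction energy with zero-point energy of a further step of this class is estimated by its electronic reaction energy plus 4.8 kcal/mol, the margin being 1.0 kcal/mol (how far that range reaches from its median); such a margin covers the correction alone and says nothing of how accurate either reaction energy is.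

For this step the count of molecules alone leads to -72.9 kcal/mol, the calculation to -73.2 kcal/mol: a gap of 0.3 kcal/mol, inside the count's margin of 1.1 kcal/mol.

Worked with the class's median, -77.4 kcal/mol plus 4.8 kcal/mol comes to -72.6 kcal/mol, 0.6 kcal/mol from the computed -73.2 kcal/mol, inside the class's margin of 1.0 kcal/mol; of the two the rule by the count of molecules lands nearer.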